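What can be read off the drawing before any number is asked for? The reactant `C[C:7](=[C:1]=O)[C@H:6](N)O` has a ketene unit: C1 is doubly bonded to oxygen on one side and to C7 on the other. C7 carries a methyl group and is singly bonded to C6. C6 bears an amino group, a hydroxyl group and the hydrogen H6. In the product `C/[C:7]([CH:1]=O)=[C:6](\N)O` that hydrogen sits on C1, which has become an aldehyde carbon. So C6-H6 breaks and C1-H6 forms. C6-C7 rises to a double bond, and C7-C1 drops to a single bond. The reacting atoms C1, C7, C6 and H6 close a ring of four atoms at the transition state.

What would one expect from this alone? The forecaster reasoned that a hydrogen shift through so small a ring should be costly in itself. It reasoned that the amino and hydroxyl groups on C6 would push electron density toward that carbon, and that C1 would readily accept a hydride-like hydrogen. The forecaster thought these two effects should bring the cost down from what the ring alone would demand. The forecaster judged the conjugated product to be much lower in energy than the ketene, so it expected the transition state to lie early. It argued that the groups on C6 would push H6 off while C1 was still rearranging, so the loosening of C6-H6 should run ahead of the making of C1-H6. The forecaster pictured no resting place for the hydrogen on its way, so the path should run in one stage.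

Two conventions have to be known to follow the path. For the energies, unless something else is named, an energy here is an electronic energy at B3LYP-D3(BJ)/def2-SVP in the gas phase, and a barrier is counted from the minimum at the reactant end of the path. For the bonds, bond orders are Wiberg bond orders in the IAO basis.

Where does H6 stand on the way up, and what has that cost? In the calculation, at 28% of the stretch of the path in which the bonds change the electronic energy at B3LYP-D3(BJ)/def2-SVP in the gas phase is 27.4 kcal/mol above the minimum at the reactant end of the path, with C1-H6 at 1.70 Å (bond order 0.15), C6-H6 at 1.27 Å (0.70).

How high is the top? The path's own summit amounts to a 34.5 kcal/mol barrier in electronic energy above the minimum at the reactant end of the path at B3LYP-D3(BJ)/def2-SVP in the gas phase. Single points on the same geometries give a 40.8 kcal/mol barrier in electronic energy above the minimum at the reactant end of the path at ωB97M-V/def2-TZVP//B3LYP-D3(BJ)/def2-SVP in the gas phase. As to the height, the blind forecast of 38.0 kcal/mol for the barrier in electronic energy above the minimum at the reactant end of the path at B3LYP-D3(BJ)/def2-SVP in the gas phase came out 3.5 kcal/mol too high.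

Where along the bond changes does that summit lie? Here the transition state comes at 51% of the stretch of the path in which the bonds change. Concerning its position, the blind forecast that the transition state would be early does not hold: judged by how far the bond changes have come, the transition state is central.

Which of the two bonds to H6 moves when? The computed markers are these: C6-H6 is half changed at 46% of the stretch of the path in which the bonds change, and C1-H6 is half changed at 53% of that stretch. The blind forecast that C6-H6 would change before C1-H6 along the path has the numbers leaning its way: they put C6-H6 ahead, though not by enough on every measure for a firm call.

What remains is the product side, where the thing to look at is how H6 now stands between its two carbons. Near the end of the stretch, at 96% of the stretch of the path in which the bonds change the electronic energy at B3LYP-D3(BJ)/def2-SVP in the gas phase is 22.5 kcal/mol above the minimum at the reactant end of the path, with C1-H6 at 1.17 Å (bond order 0.82), C6-H6 at 1.98 Å (0.05).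

Does the hydrogen pause anywhere between the two ends? On the shape of the path, the blind forecast that the path would run in one stage holds: the path runs in one stage.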